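`C/[N+:2]([CH2-:6])=[CH:7]\[C:8](C)=O.c1ccc([C:3]#[CH:1])nc1`

Making C7-C3 and C6-C1, and breaking no bond outright, is what the drawn reaction `C/[N+:2]([CH2-:6])=[CH:7]\[C:8](C)=O.c1ccc([C:3]#[CH:1])nc1>>C[N:2]1[CH2:6][CH:1]=[C:3](c2ccccn2)[C@@H:7]1[C:8](C)=O` asks for. As drawn, from left to right, this step is a 1,3-dipolar cycloaddition of an azomethine ylide to an alkyne.

The ylide, `[CH2-:6]/[N+:2](C)=[CH:7]/[C:8](C)=O`, is an open chain of three atoms: C6, N2 and C7. C6 is a methylene end with a formal negative charge, N2 carries a formal positive charge and a methyl group, and a double bond joins N2 to C7. C7 bears one hydrogen and an acetyl group, attached through the carbonyl carbon C8. The alkyne, `[CH:1]#[C:3]c1ccccn1`, is a pyridine ring with an ethynyl group on the ring carbon next to the ring nitrogen: C3 is the alkyne carbon bonded to the ring, and C1 is the terminal carbon, with one hydrogen. The product, `C[C:8](=O)[C@H:7]1[C:3](c2ccccn2)=[CH:1][CH2:6][N:2]1C`, is a single neutral molecule with a five-membered ring of N2, C6, C1, C3 and C7. The new bond C7-C3 joins the acetyl-bearing carbon of the ylide to the pyridine-bearing carbon of the alkyne. The new bond C6-C1 joins the methylene end to the terminal alkyne carbon. C3-C1, triple in the alkyne, is drawn as a double bond inside the ring. The double bond from N2 to C7 is gone, and N2 has three single bonds, to its methyl group, C6 and C7, with neither formal charge left. C7 carries four different substituents and is the stereocentre of the product, which is drawn as one enantiomer.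

Each reaction energy is taken between the separate, relaxed molecules of the two sides; the geometries come from B3LYP-D3(BJ)/def2-SVP and stay the same at both levels; the comparison is of electronic energies in the gas phase. At B3LYP/def2-SVP this step's reaction energy is -66.9 kcal/mol; at B3LYP-D3(BJ)/def2-SVP it is -76.0 kcal/mol; that is a shift of -9.1 kcal/mol. Over 482 counted steps of this class, shifts run from -9.2 kcal/mol to -6.0 kcal/mol in eight cases of ten, with a median of -7.4 kcal/mol; this step, one of those counted, lies inside that span. As to a further step of the class, the class's rule gives that step's reaction energy at B3LYP-D3(BJ)/def2-SVP as the one at B3LYP/def2-SVP less 7.4 kcal/mol, usually to within 1.8 kcal/mol, that span's farthest reach from its median; it is the shift's spread that the margin measures: how near either level comes to the true value is another matter. Worked on this step, -66.9 kcal/mol less 7.4 kcal/mol makes -74.3 kcal/mol; the value computed at B3LYP-D3(BJ)/def2-SVP is -76.0 kcal/mol; the difference, 1.7 kcal/mol, is inside the margin.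

How often such an estimate holds was counted on some computed cases of the class; for further cases it may hold less often.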